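Bonds to make, read off `C/[N+:6]([CH2-:8])=[CH:4]/C#N.C[CH:3]=[CH2:1]>>C[N:6]1[CH2:8][CH2:1][C@H:3](C)[C@H:4]1C#N`: C4-C3 and C8-C1, both new on the product side, and none is drawn as breaking outright.

As drawn, from left to right, this step is a 1,3-dipolar cycloaddition of an azomethine ylide to an alkene.

On the left stands the ylide `[CH2-:8]/[N+:6](C)=[CH:4]\C#N`. N6 carries a methyl group and the formal plus charge, with a double bond to C4 and a single bond to C8. C8 is a methylene end with the formal minus charge, and C4 bears one hydrogen and the cyano group. The other molecule is propene, `[CH2:1]=[CH:3]C`: C3 bears one hydrogen and a methyl group, and C1 is its methylene end. On the right stands one neutral molecule, `C[C@H:3]1[CH2:1][CH2:8][N:6](C)[C@@H:4]1C#N`, a five-membered ring of N6, C8, C1, C3 and C4. C3-C1 drops to a single bond, and the link between N6 and C4 is drawn single in the product. Neither formal charge remains. C3 and C4 are stereocentres in the product, each drawn with a defined configuration.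

A reaction energy is the difference between the separate, relaxed molecules of the two sides; all energies are electronic energies in the gas phase; the two levels differ in how the energy is computed, not in the structures: the geometries are those of B3LYP-D3(BJ)/def2-SVP.

The reaction energy of this step is -50.4 kcal/mol at B3LYP/def2-SVP, -57.6 kcal/mol at B3LYP-D3(BJ)/def2-SVP; the shift is -7.2 kcal/mol.

Over 449 counted steps of this class, the shift has its median at -8.0 kcal/mol; -9.3 kcal/mol to -6.5 kcal/mol holds eight of ten; among those counted, this step lies inside that span.

Given a further step of the class, the reaction energy at B3LYP-D3(BJ)/def2-SVP is estimated as the one at B3LYP/def2-SVP less 8.0 kcal/mol, with a margin of 1.5 kcal/mol, that span's farthest reach from its median; the margin tells how well the one level can stand in for the other in this class, not how accurate either is.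

This step by the rule: -50.4 kcal/mol less 8.0 kcal/mol comes to -58.4 kcal/mol; the calculation at B3LYP-D3(BJ)/def2-SVP has -57.6 kcal/mol; the two values lie 0.8 kcal/mol apart, inside the margin.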